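Student: How close can somebody come to this saddle point with nothing but the drawn structures to go on?

Let us begin with what the forecaster could see, and what not. It had the reactant `C[O:2][NH:4][CH:5](C)[CH3:9]` and the product `C[O:2][CH:5](C)[NH:4][CH3:9]`, the list of bonds that change, and the questions to be answered. It had no energy, no length and no bond order from any calculation.

Read the two drawings side by side. In the reactant the methoxy oxygen O2 is bonded to N4, N4 is bonded to C5, and C5 bears the methyl carbon C9 beside a second methyl group. In the product O2 is bonded to C5 and C9 is bonded to N4, while N4 and C5 are bonded to each other on both sides. So two groups swap places over the N4-C5 bond. N4-O2 breaks and C5-C9 breaks. C5-O2 forms and C9-N4 forms. The four reacting atoms O2, N4, C5 and C9 make up a ring of four atoms at the transition state.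

Now the reasoning from the structures alone. The forecaster reasoned that shifting a saturated methyl group over a single bond would be very costly, because the migrating carbon would have to bridge two centres with no low-lying orbital to help it. It thought that the lone pair on N4 and the remaining methyl group on C5 would stabilise positive charge on the N4-C5 unit, and that this would take some of the cost off. The barrier was therefore expected to stand above the strength of the nitrogen-oxygen bond. For the geometry, the forecaster pictured the oxygen as largely detached from N4 and hovering over the N4-C5 bond, so the C5-O2 distance should still be long. The methyl carbon C9 was expected to bridge C5 and N4 in mid-shift, which should give a C9-N4 distance shorter than the C5-O2 one. The forecaster judged that the reaction would release much energy, since a weak nitrogen-oxygen bond and a carbon-carbon bond would be traded for a strong carbon-oxygen bond and a carbon-nitrogen bond. It reasoned that both forming bonds would remain far from their final lengths. From these two points the forecaster concluded that the transition state would be early.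

The RGD1 data set reports no path followed from this saddle point at a DFT level; it assigned the saddle point to this reaction with a trained classifier. The saddle point and the energies are the set's: electronic energies at B3LYP-D3/TZVP in the gas phase, each side as the set optimised it. Ours, at B3LYP-D3(BJ)/def2-SVP on the set's geometries, are the bond orders (Wiberg, IAO basis) and the IAO charges.

Take the geometry of the four-membered ring before anything else, and in it the migrating methyl group. The optimised saddle point has a C9-N4 distance of 2.02 Å at the transition state. On this distance, the forecast of 2.00 Å for C9-N4 was 0.02 Å too short, which counts as a hit. The other forming bond belongs to the oxygen, and here the structure shows a C5-O2 distance of 2.16 Å. The forecast of 2.30 Å for C5-O2 was 0.14 Å too long, which counts as a hit. The two breaking bonds complete the ring, with a C5-C9 distance of 2.05 Å and an N4-O2 distance of 2.09 Å.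

Lengths alone do not tell how much bonding is left or made, which is a matter for the bond orders. For the breaking pair, the bond order of C5-C9 at the transition state, 0.37, and that of N4-O2, 0.33, are about the same. Set against reactant and product, C5-C9 has made 63% of its change in bond order at the transition state, and N4-O2 has made 68% of its change in bond order. For the forming pair, C9-N4 has made 37% of its change in bond order, and C5-O2 has made 22% of its change in bond order. Over the whole ring, the four forming and breaking bonds have made 47% of their change in bond order on average. As to where the saddle point stands between the two sides, the blind forecast that the transition state would be early does not hold: the transition state is central.

That leaves the energies. The swap of the two groups comes with a reaction energy of -26.7 kcal/mol. For the way back the calculation finds a reverse barrier above the product that comes to 105.8 kcal/mol. In the forward direction there is a barrier above the reactant that comes to 79.1 kcal/mol. On that height, the blind forecast of 88.0 kcal/mol for the barrier was 8.9 kcal/mol too high.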